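In the reaction as drawn, `Cc1ccc(C(C)(C)[CH:8]=[O+:6][BH3-:1])cc1>>Cc1ccc(C(C)(C)[CH2:8][O:6][BH2:1])cc1`, C8 bears one hydrogen and a quaternary carbon, and that quaternary carbon carries two methyl groups and a benzene ring with a methyl group in the para position. The step drawn here, read from left to right, is a hydride shift from boron to carbon in the Lewis adduct of a borane and a carbonyl compound. The reactant, `[BH3-:1][O+:6]=[CH:8]C(C)(C)c1ccc(C)cc1`, has C8 doubly bonded to O6, and O6 singly bonded to B1. The formal positive charge stands on O6 and the formal negative charge on B1, and the molecule as a whole is neutral. B1 bears three hydrogens, of which H1 is the one that moves; B1 has no carbon neighbour, and O6 is its sole link to the organic part. The atoms that react form a chain: H1 on B1, B1 on O6, O6 on C8. Between H1 and C8 stand B1 and O6. The quaternary carbon next to C8 bears no hydrogen, and neither it nor its methyl groups nor the benzene ring take part in any bond change. The B1-H1 bond breaks and the H1-C8 bond forms. C8-O6 drops to a single bond. The link between B1 and O6 is drawn as a single line on both sides. In the product, `[BH2:1][O:6][CH2:8]C(C)(C)c1ccc(C)cc1`, the new bond is H1-C8: C8 now bears two hydrogens, O6 is a neutral oxygen between C8 and B1, and B1 bears two hydrogens and carries no formal charge. On geometries from B3LYP-D3(BJ)/def2-SVP throughout: electronic energies in the gas phase, with barriers from the reactant at its lowest located minimum. The barrier of this step: 16.1 kcal/mol at B3LYP/def2-SVP; 15.2 kcal/mol at B3LYP-D3(BJ)/def2-SVP; the move, -0.9 kcal/mol. In its class, 30 steps computed alike, the same change comes to -1.0 kcal/mol in the median and to between -1.8 kcal/mol and -0.7 kcal/mol in eight of ten: this step lies inside that span. The barrier at B3LYP/def2-SVP with the class's median added came within 0.8 kcal/mol of the barrier at B3LYP-D3(BJ)/def2-SVP in eight of ten or more of these steps: allow for as much on a next step of the class. Held against this step: the sum, 15.1 kcal/mol, lies 0.1 kcal/mol from the barrier at B3LYP-D3(BJ)/def2-SVP, 15.2 kcal/mol: inside the allowance.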